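I start with what is drawn: `C/[N+:6]([O-:4])=[CH:9]/C1CC1.FC(F)(F)OC[C:7]#[CH:1]>>C[N:6]1[O:4][C:7](COC(F)(F)F)=[CH:1][C@H:9]1C1CC1`. On the left stands the nitrone. N6 carries a methyl group and O4, and it is double-bonded to C9. C9 carries one hydrogen and the cyclopropyl group. The alkyne has a trifluoromethoxymethyl group on C7. C1 is its open end, with one hydrogen. I read the changes off the drawing. C9-C1 forms. O4-C7 forms. C9-N6 drops to a single bond, and C1-C7 drops to a double bond. With N6 in the chain, a five-membered ring closes.

Now the other reaction: `C/[N+:6]([O-:4])=[CH:9]/c1ccc(Cl)cc1.FC(F)(F)OC[C:7]#[CH:1]>>C[N:6]1[O:4][C:7](COC(F)(F)F)=[CH:1][C@@H:9]1c1ccc(Cl)cc1`. I compare the two. The alkyne is the same. The methyl group on N6 is the same. The group on C9 differs: 4-chlorophenyl in place of cyclopropyl. That group sits on an atom that gains a bond, right at the reacting centre.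

From the structures alone, one would expect the step to hang on how well the nitrone donates into the alkyne. The forecaster expected the 4-chlorophenyl ring to give up its conjugation with the nitrone at the transition state. It thought the chlorine would make the nitrone a weaker donor. The forecaster argued that the flat ring would also obstruct the alkyne near C9. The forecaster thought the cyclopropyl group would have less conjugation to give up, release electrons and leave C9 open. The forecaster concluded that the cyclopropyl member should have the lower barrier, and it guessed a figure for the gap.

Energies come in here: unless the sentence names something else, read every energy as electronic energy at ωB97M-V/def2-TZVP on geometries from B3LYP-D3(BJ)/def2-SVP in the gas phase and every barrier as measured from the separated molecules. For the order of the two members, the blind forecast that the cyclopropyl member would have the lower barrier holds: the barrier in electronic energy above the separated molecules at ωB97M-V/def2-TZVP//B3LYP-D3(BJ)/def2-SVP in the gas phase for the cyclopropyl member, 9.2 kcal/mol, is lower than that for the 4-chlorophenyl member, 12.0 kcal/mol. The blind forecast of 2.0 kcal/mol for the gap by which the cyclopropyl member would lie below the other, both barriers taken in electronic energy above the separated molecules at ωB97M-V/def2-TZVP//B3LYP-D3(BJ)/def2-SVP in the gas phase, came out 0.8 kcal/mol too small, which counts as a hit. I commit to that difference: the barrier in electronic energy above the separated molecules at ωB97M-V/def2-TZVP//B3LYP-D3(BJ)/def2-SVP in the gas phase of the cyclopropyl member lies 2.8 kcal/mol below that of the 4-chlorophenyl member.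

Next I look at each transition state. The charges are IAO charges and the bond orders are of Wiberg's kind, in the IAO basis, at B3LYP-D3(BJ)/def2-SVP. I take C9-C1 now, the bond on the changed atom. The cyclopropyl member shows lengths of 2.16 Å for C9-C1 and 2.14 Å for O4-C7 at the transition state of the cyclopropyl member. The 4-chlorophenyl member shows lengths of 2.16 Å for C9-C1 and 2.09 Å for O4-C7 at the transition state of the 4-chlorophenyl member. The two members are about the same in the C9-C1 distance, the charge on C9, the charge on O4, the charge on C1 and the charge on C7, all at the transition state.

Then O4-C7, at the other end of the ring. I set the two members side by side: O4-C7 at the transition state of the cyclopropyl member, 2.14 Å, is longer than that bond at the transition state of the 4-chlorophenyl member, 2.09 Å.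

How far along the path is each saddle point? The transition state is early in both members.

Where does the step end? Both products are rings that differ only in the group on C9. The reaction energy in electronic energy between the separate, relaxed molecules of the two sides at ωB97M-V/def2-TZVP//B3LYP-D3(BJ)/def2-SVP in the gas phase for the cyclopropyl member, -51.7 kcal/mol, is lower than that for the 4-chlorophenyl member, -49.1 kcal/mol.

I take one last look at the two barriers: the barrier in electronic energy above the separated molecules at B3LYP-D3(BJ)/def2-SVP in the gas phase for the 4-chlorophenyl member, 8.0 kcal/mol, is higher than that for the cyclopropyl member, 4.7 kcal/mol.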